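Where along its path does the saddle point of `[CH:5]#[N+:9][O-:3].C[C:8](C)=[CH:2]C=O>>C[C:8]1(C)[CH:5]=[N:9][O:3][C@H:2]1C=O` lie, and how does that stand beside other steps of its kind?

Start with what sits on and next to the reacting atoms. In `[CH:5]#[N+:9][O-:3]` the carbon C5 carries one hydrogen and is joined by a triple bond to N9, which has a formal positive charge. N9 is joined by a single bond to O3, which has a formal negative charge. That hydrogen is the one substituent this partner has. In `C[C:8](C)=[CH:2]C=O` the double bond joins C8 and C2. C8 carries two methyl groups and has no hydrogen. C2 carries one hydrogen and a formyl group. The two methyl groups therefore stand on one alkene carbon, and the aldehyde stands on the other.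

As drawn, from left to right, this step is a 1,3-dipolar cycloaddition of a nitrile oxide to an alkene.

Now let us follow the atoms one at a time. Two new bonds are needed. C5-C8 forms between the carbon of the nitrile oxide and the alkene carbon with the two methyl groups. O3-C2 forms between the oxygen of the nitrile oxide and the alkene carbon with the formyl group. In the same step, C5-N9 drops to a double bond and C8-C2 drops to a single bond. N9-O3 is drawn single on both sides of the arrow, and the formal charges on N9 and O3 are gone on the right-hand side.

Nothing breaks as drawn: each pair of atoms bonded at the start is still bonded at the end. Read the product `C[C:8]1(C)[CH:5]=[N:9][O:3][C@H:2]1C=O` around its five-membered ring: C8, C5, N9, O3, C2, and back to C8. C8 now holds four carbons, namely its two methyl groups, C5 and C2. C5 keeps its hydrogen. C2 keeps its hydrogen and its formyl group, and it is drawn as a stereocentre. The carbon-oxygen double bond of the formyl group stands as it stood in the alkene. At the saddle point the reacting atoms C5, N9, O3, C2 and C8 form a ring of five atoms, and in that transition state the carbonyl of the formyl group is s-cis to the reacting C8-C2 double bond.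

A bond's progress is the share made of its change in Wiberg bond order from end to end of the path; the energies, electronic, in the gas phase, at B3LYP-D3(BJ)/def2-SVP, count from the complex of the two partners. The step has a barrier of 16.3 kcal/mol and a reaction energy of -29.4 kcal/mol. The saddle point has C5-C8 at 2.09 Å (bond order 0.36) and O3-C2 at 2.44 Å (bond order 0.19). 28%: so far, on the mean, the two forming bonds have come at the saddle point; over 1,461 steps of the class, computed alike, the median is 26%, and the middle eight tenths run from 21% to 31%: this step lies inside that span. These steps split at their median reaction energy, -34.6 kcal/mol: the more downhill half has its saddle points at a median of 24%, the other half at 29%: in this class the bonds have come less far at the saddle points of the more downhill steps; this step is of the less downhill half. Three classes computed alike, in the order of their median reaction energies, each with that median and with the median of how far the bonds have come at its saddle points: this step's own class, 1,461 steps: -34.6 kcal/mol, 26%; 195 steps of the kind a rearrangement of an isocyanide to a nitrile: -19.3 kcal/mol, 61%; 152 steps of the kind a [1,5]-sigmatropic shift of a silyl group around a cyclopentadiene ring: +1.4 kcal/mol, 51%. A next step of this step's class has 5 points to allow for around the class's median: eight of ten or more of its steps keep within that; less far the more downhill that next step is. For steps of this kind the more reliable ωB97M-V/def2-TZVP puts the reaction energy about 10 kcal/mol lower than B3LYP-D3(BJ)/def2-SVP does, which would make it about -39 kcal/mol for this step. At ωB97M-V/def2-TZVP the median reaction energy for this step's class would be about -45 kcal/mol in place of -34.6 kcal/mol.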